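`C[C:6](C)=[S+:8][O-:3].C[C:5]#[C:4]c1ccco1`

Note to self, reading the drawing: C6 carries two methyl groups and a double bond to S8, and S8 carries O3; on the alkyne, C5 carries a methyl group and C4 carries a furan ring, attached through the ring carbon next to the furan oxygen. The step as drawn: `C[C:6](C)=[S+:8][O-:3].C[C:5]#[C:4]c1ccco1>>C[C:6]1(C)[S:8][O:3][C:5](C)=[C:4]1c1ccco1`. The step drawn here, read from left to right, is a 1,3-dipolar cycloaddition of a sulfine (a thiocarbonyl oxide) to an alkyne. On the left, `C[C:6](C)=[S+:8][O-:3]` is an open three-atom unit of C6, S8 and O3, drawn with a formal plus on S8 and a formal minus on O3. Its partner `C[C:5]#[C:4]c1ccco1` is an internal alkyne, with no hydrogen on C4 or C5. On the right, `C[C:6]1(C)[S:8][O:3][C:5](C)=[C:4]1c1ccco1` is a single molecule, a five-membered ring of three carbons, one sulfur and one oxygen. Two bonds are new: C6-C4 forms between the sulfine carbon and the furan-bearing alkyne carbon, and O3-C5 forms between the oxygen and the methyl-bearing alkyne carbon. No bond breaks in the drawing. C6-S8 drops to a single bond, and C4-C5 goes from a triple to a double bond. C6 now has four single bonds, and S8 and O3 carry no formal charge. One set of geometries, optimised at B3LYP-D3(BJ)/def2-SVP, serves both levels; by reaction energy is meant the difference between the separate, relaxed molecules of the two sides; the energies are electronic, in the gas phase. From B3LYP-D3(BJ)/def2-SVP to B3LYP-D3(BJ)/def2-TZVP this step's reaction energy goes from -59.3 kcal/mol to -40.7 kcal/mol; the shift is +18.6 kcal/mol. For this class (679 counted steps), the median shift is +19.0 kcal/mol, with eight of ten between +17.7 kcal/mol and +20.7 kcal/mol; this step is among those counted and lies inside that span. For a further step in this class, the class's rule gives its reaction energy at B3LYP-D3(BJ)/def2-TZVP as the one at B3LYP-D3(BJ)/def2-SVP plus 19.0 kcal/mol, usually to within 1.7 kcal/mol, that span's farthest reach from its median; it is the shift's spread that the margin measures: how near either level comes to the true value is another matter. For this step the rule yields -59.3 kcal/mol plus 19.0 kcal/mol, that is -40.3 kcal/mol; at B3LYP-D3(BJ)/def2-TZVP the calculation gives -40.7 kcal/mol, a gap of 0.4 kcal/mol, inside the margin.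

How often such an estimate holds was counted on some computed cases of the class; for further cases it may hold less often.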